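Which bonds have to be made and which broken in this step? Here it is as drawn: `CC(C)[C:8]#[N+:9][O-:7].CC[C:1]#[C:2]C>>CC[c:1]1[c:8](C(C)C)[n:9][o:7][c:2]1C`. Two bonds form, C8-C1 and O7-C2, and the drawing has no bond that breaks outright. On the left, C8 carries the isopropyl group and is joined to N9, which is joined to O7. C1 carries the ethyl group and C2 the methyl group. Read the labels on the right and you find C8, N9, O7, C2 and C1 closed into a five-membered ring.

The step drawn here, read from left to right, is a 1,3-dipolar cycloaddition of a nitrile oxide to an alkyne.

The structures were optimised at B3LYP-D3(BJ)/def2-SVP in gas phase: the minima on both sides and the saddle point, where the reacting atoms form a ring of five atoms. Every other level you meet today is a single point on those structures. So what do you want to know? How high is the barrier, how much energy does the step release, and how far do these numbers differ from level to level?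

Energies are given in electronic energy at B3LYP-D3(BJ)/def2-SVP in the gas phase and a barrier is counted from the separated molecules, unless something else is named.

The calculation gives a 12.1 kcal/mol barrier at B3LYP-D3(BJ)/def2-SVP in the gas phase, in electronic energy, above the separated molecules. And the whole step? It has a reaction energy of -79.6 kcal/mol at B3LYP-D3(BJ)/def2-SVP in the gas phase, in electronic energy, between the separate, relaxed molecules of the two sides.

Take the basis set next. What do you get with B3LYP-D3(BJ)/6-31G(d)? You get a 10.4 kcal/mol barrier at B3LYP-D3(BJ)/6-31G(d)//B3LYP-D3(BJ)/def2-SVP in the gas phase, in electronic energy, above the separated molecules. For the whole step, you have a reaction energy of -82.8 kcal/mol at B3LYP-D3(BJ)/6-31G(d)//B3LYP-D3(BJ)/def2-SVP in the gas phase, in electronic energy, between the separate, relaxed molecules of the two sides. Set against B3LYP-D3(BJ)/def2-SVP, B3LYP-D3(BJ)/6-31G(d)//B3LYP-D3(BJ)/def2-SVP lowers the barrier, counted from the separated molecules, by 1.7 kcal/mol; both barriers are in electronic energy in the gas phase.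

Now the other basis set, B3LYP-D3(BJ)/def2-TZVP. Your barrier becomes a 14.8 kcal/mol barrier at B3LYP-D3(BJ)/def2-TZVP//B3LYP-D3(BJ)/def2-SVP in the gas phase, in electronic energy, above the separated molecules. The whole step has a reaction energy of -73.2 kcal/mol at B3LYP-D3(BJ)/def2-TZVP//B3LYP-D3(BJ)/def2-SVP in the gas phase, in electronic energy, between the separate, relaxed molecules of the two sides. Set against B3LYP-D3(BJ)/def2-SVP, B3LYP-D3(BJ)/def2-TZVP//B3LYP-D3(BJ)/def2-SVP raises the barrier, counted from the separated molecules, by 2.7 kcal/mol; both barriers are in electronic energy in the gas phase.

What about a change of functional, to PBE0-D3(BJ)/def2-SVP? The saddle point now stands at a 12.7 kcal/mol barrier at PBE0-D3(BJ)/def2-SVP//B3LYP-D3(BJ)/def2-SVP in the gas phase, in electronic energy, above the separated molecules. For the whole step you read a reaction energy of -86.9 kcal/mol at PBE0-D3(BJ)/def2-SVP//B3LYP-D3(BJ)/def2-SVP in the gas phase, in electronic energy, between the separate, relaxed molecules of the two sides. Set against B3LYP-D3(BJ)/def2-SVP, PBE0-D3(BJ)/def2-SVP//B3LYP-D3(BJ)/def2-SVP moves the barrier, counted from the separated molecules, by 0.6 kcal/mol: the two values count as about the same; both barriers are in electronic energy in the gas phase.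

One level remains, PBE0-D3(BJ)/def2-TZVP. Here you have a 14.9 kcal/mol barrier at PBE0-D3(BJ)/def2-TZVP//B3LYP-D3(BJ)/def2-SVP in the gas phase, in electronic energy, above the separated molecules. The whole step comes with a reaction energy of -82.3 kcal/mol at PBE0-D3(BJ)/def2-TZVP//B3LYP-D3(BJ)/def2-SVP in the gas phase, in electronic energy, between the separate, relaxed molecules of the two sides. Set against B3LYP-D3(BJ)/def2-SVP, PBE0-D3(BJ)/def2-TZVP//B3LYP-D3(BJ)/def2-SVP raises the barrier, counted from the separated molecules, by 2.8 kcal/mol; both barriers are in electronic energy in the gas phase.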